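Problem. Take the step `C[C:9](=[C:2]([OH:1])[NH2:7])[CH3:3]>>C[C:9]([C-:2]=[NH2+:7])=[CH2:3].[OH2:1]`, in which the reactant `CC(C)=C(N)O` gives `C=C(C)[C-]=[NH2+]` and a molecule of water. How high is the barrier, and is the transition state early or late? The answer is wanted in the following convention. The saddle point and the energies are the RGD1 data set's: electronic energies at B3LYP-D3/TZVP in the gas phase, each side as the set optimised it, each molecule on its own. The set assigned the saddle point to this reaction with a trained classifier and reports no path followed from it at a DFT level. Bond orders (Wiberg, IAO basis) and IAO charges are ours, at B3LYP-D3(BJ)/def2-SVP on the set's geometries.

Solution. What has to be known at the outset is which bonds change, and the drawn structures tell that. In the reactant O1 is bonded to C2, and H3 sits on the methyl carbon C3. In the products O1 carries the former H3, and C2 has no oxygen. C2-O1 breaks, C3-H3 breaks, and O1-H3 forms. C2 and C3 are both attached to C9, so the reacting atoms O1, C2, C9, C3 and H3 close a ring of five atoms at the transition state.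

Where does the hydrogen stand between its two partners, and what is the distance between O1 and C2? The optimised saddle point has O1-H3 at 1.12 Å and C2-O1 at 1.86 Å and C3-H3 at 1.57 Å at the transition state.

Distances alone do not say how much bonding is left. What do the bond orders show? Here the bond order of C2-O1 at the transition state, 0.46, is larger than that of C3-H3, 0.30, and beside them stands an O1-H3 bond order of 0.55 at the transition state.

How far has the whole exchange come? In the calculation, on average the three forming and breaking bonds stand at 62% of their change in bond order. On the position itself, the transition state is late.

How do the two sides compare in energy? The computed result is a 49.5 kcal/mol reaction energy.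

How high is the climb? The calculation finds a 79.4 kcal/mol barrier above the reactant.

And the way back? For the back reaction there is a reverse barrier of 29.9 kcal/mol above the separate products.

Answer: a barrier of 79.4 kcal/mol above the reactant at B3LYP-D3/TZVP; a late transition state.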